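Which bonds have to be made and which broken in `O=[C:9]1[C@@H:7]2[C@H](c3ccncc3)C[C@@H:1]([CH:5]=[CH:8]2)[O:6]1>>O=[C:9]=[O:6].c1cc([C@@H]2C[CH:1]=[CH:5][CH:8]=[CH:7]2)ccn1`? Two bonds break, C7-C9 and C1-O6, and none forms between atoms that were apart.

The step drawn here, read from left to right, is a retro-Diels-Alder loss of carbon dioxide from the bicyclic adduct of a 2-pyrone and an alkene.

What is the reactant? It is a bridged lactone in which three six-membered rings share two bridgehead carbons. The bridgeheads are C1 and C7. They are linked by three bridges of two atoms each: the ester unit O6-C9, the double bond C8-C5, and a saturated pair of carbons.

What sits at the reacting atoms? C1 bears one hydrogen, the ester oxygen O6, the alkene carbon C5 and a methylene group. C7 bears one hydrogen, the carbonyl carbon C9, the alkene carbon C8 and a methine carbon. That methine carbon carries a pyridine ring, attached through the ring carbon opposite the nitrogen, and it is bonded to the methylene group, which closes the saturated bridge. C9 bears the carbonyl oxygen, O6 and C7.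

What is new in the products? The former ester unit leaves as carbon dioxide, in which C9 bears its two oxygens and O6-C9 rises to a double bond. In the remaining carbon ring, C7-C8 and C5-C1 each rise to a double bond, and C8-C5 drops to a single bond. That ring is a cyclohexadiene, and C1 and C7 are now alkene carbons bearing one hydrogen each.

Both barriers count from the reactant at its lowest located minimum, at B3LYP-D3(BJ)/def2-SVP, with geometries and harmonic frequencies of that level, as an ideal gas at 298.15 K and 1 atm; in this class one molecule passes through the saddle point. From electronic to Gibbs free energy a barrier adds three changes: zero-point energy, thermal enthalpy, and entropy times minus the temperature. This step's barrier is 32.0 kcal/mol in electronic energy and 28.9 kcal/mol in free energy: a correction of -3.1 kcal/mol. By itself the entropy term is -0.9 kcal/mol: on one molecule's way to the saddle point, translation and nearly all rotation stay as they were. Over 244 counted steps of the class: a median correction of -3.0 kcal/mol, -3.5 kcal/mol to -2.6 kcal/mol for four in five; this step's correction lies inside that range. An estimate for a further step of the class: its electronic barrier with 3.0 kcal/mol taken off, give or take 0.5 kcal/mol; at least four counted steps in five bear that out. Here: 32.0 kcal/mol less 3.0 kcal/mol leaves 29.0 kcal/mol, against 28.9 kcal/mol computed: 0.1 kcal/mol apart, inside the margin. This step's electronic barrier is better taken from ωB97M-V/def2-TZVP, which on the same geometries gives 39.2 kcal/mol.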